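In `Clc1ccc([C:7]2=[CH:2][CH2:3][S:9][CH:6]=[CH:5]2)cc1>>Clc1ccc(/[C:7]([CH:2]=[CH2:3])=[CH:5]/[CH:6]=[S:9])cc1` the one bond that has to break is S9-C3, and no bond has to form between atoms that were apart. The step drawn here, read from left to right, is a six-electron ring opening of a 2H-thiopyran, in which the bond from sulfur to the saturated ring carbon breaks, to an open-chain thiocarbonyl compound with a cis middle double bond.

What does the reactant hold? Its ring has six atoms: S9, C3, C2, C7, C5 and C6. Double bonds stand at C2-C7 and C5-C6, and S9 links the methylene carbon C3 to C6.

What sits at the reacting atoms? C7 bears a para-chlorophenyl group, C3 bears two hydrogens, and C2, C5 and C6 bear one hydrogen each. S9 bears no hydrogen.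

What is new in the product? C3-C2 rises to a double bond and C2-C7 drops to a single bond. C7-C5 rises to a double bond, C5-C6 drops to a single bond, and S9-C6 rises to a double bond. The ring is gone: S9 now bears C6 alone at one end of an open chain, and C3 is a methylene end at the other.

Electronic energies in the gas phase, barriers from the reactant at its lowest located minimum; both levels on geometries from B3LYP-D3(BJ)/def2-SVP.

Between B3LYP-D3(BJ)/def2-SVP and B3LYP-D3(BJ)/def2-TZVP this step's barrier moves by +0.3 kcal/mol: from 24.7 kcal/mol to 25.0 kcal/mol. Computed alike, 290 steps of its class show a median move of +0.3 kcal/mol; eight of ten are found in the span from +0.1 kcal/mol to +0.7 kcal/mol: this step lies inside that span. At +0.3 kcal/mol the class's median move adds little, so the allowance matters most; the class's median added to the barrier at B3LYP-D3(BJ)/def2-SVP estimates the barrier at B3LYP-D3(BJ)/def2-TZVP for a next step computed alike, 0.4 kcal/mol being the allowance: the sum lay that near in eight of ten or more of the steps counted. Left as they are, this step's two barriers are 0.3 kcal/mol apart; after the median is added the sum, 25.0 kcal/mol, stands 0.0 kcal/mol away, within the allowance. This step belongs to the 290 steps counted. On the same geometries the more reliable ωB97M-V/def2-TZVP gives this step a barrier of 32.8 kcal/mol.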